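In `[O-][N+](c1cc(/C=C2\C(N(NC2=O)c2ccc(F)cc2)=O)cc([c:5]1[O-:7])OC)=O.[CH3:9][Cl:2]>>C1(=O)NN(c2ccc(F)cc2)C(=O)/C1=C\c1cc(OC)[c:5]([O:7][CH3:9])c(c1)[N+]([O-])=O.[Cl-:2]` the negative charge of the substrate stands on O7, and O7 sits on the ring carbon C5. The two ring carbons next to C5 carry a methoxy group and a nitro group. Opposite C5 the ring bears a carbon-carbon double bond to a five-membered ring with two nitrogens and two carbonyl groups, and one of those nitrogens carries a fluorophenyl group. In the chloromethane, C9 carries three hydrogens and Cl2. Between the two sides of the drawing, O7-C9 forms and C9-Cl2 breaks, and the negative charge of the products stands on the chloride. In kind, the step is a displacement of halide from an alkyl halide by an aryloxide. How high is the barrier of this step? Does one saddle point have one barrier, or does the number depend on the kind of energy and on the place from which it is counted? Answers call for a convention, and gas-phase electronic energy is meant, measured from the separate molecules, except where stated. The source of energies and coordinates is a neural network potential named OrbMol v2. The calculation assigns the step a barrier of 21.1 kcal/mol, in electronic energy, above the separated molecules. The kind of energy comes next. The treatment of low modes after Grimme places the entropy of each vibration between that of a harmonic oscillator and that of a free rotor, the closer to the rotor the softer the vibration, while zero-point energy and enthalpy stay harmonic. For this step, free energy (low modes treated after Grimme, 298 K, 1 atm) instead of electronic energy lifts the barrier from the separated molecules by 11.9 kcal/mol. The step then has a barrier of 33.0 kcal/mol, in free energy, above the separated molecules. From where is a barrier counted? Two partners offer two zeros: the molecules apart, and the pair held together in the minimum on the reactant side. For this pair, counting from the two partners' complex instead of the separated molecules adds 7.4 kcal/mol to the electronic barrier. The computed step then has a barrier of 28.5 kcal/mol, in electronic energy, above the complex of the two partners. Beside it stands a barrier of 30.6 kcal/mol, in free energy, above the complex of both partners. The path was followed from a single starting conformer. The potential approximates ωB97M-V/def2-TZVPD.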